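`[CH:3]#[CH:4].FC(F)O[BH:6]OC(F)F>>FC(F)O[B:6](OC(F)F)[CH:3]=[CH2:4]`

`[CH:3]#[CH:4].C1CC1O[BH:6]OC1CC1>>C1CC1O[B:6](OC1CC1)[CH:3]=[CH2:4]`

The two reactions drawn here belong to one class: read from left to right, each is a hydroboration of an alkyne by a free monomeric borane, boron and hydrogen adding to one side over four centres.

The single change between the two structures lies in the group on the oxygen atoms of the borane: the difluoromethyl member carries a difluoromethyl group there, the cyclopropyl member a cyclopropyl group. The difluoromethyl group is one carbon bearing two fluorine atoms and a hydrogen; the cyclopropyl group is a three-membered carbon ring, joined to oxygen through one ring carbon. The partner in both members is acetylene: C3 and C4 are joined by a triple bond, and each bears one hydrogen. In the borane, B6 is bonded to H6 and to two oxygen atoms, and each oxygen holds one copy of the changed group. Both reactions have the same bond changes as drawn: C3-B6 forms, C4-H6 forms and B6-H6 breaks, while C3-C4 drops to a double bond. The changed group stands on no reacting atom and next to none: an oxygen lies between it and B6. Each product is an alkene: C3 bears B6 and its own hydrogen, C4 bears its own hydrogen and the former H6, and B6 retains both oxygen atoms with their groups.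

The geometries come from B3LYP-D3(BJ)/def2-SVP for both kinds of energy, the harmonic frequencies from the same level; the numbers compared are barriers at B3LYP-D3(BJ)/def2-SVP in the gas phase; at 1.0 kcal/mol or less a gap counts as too close to call; the two barriers have the same kind of zero: the separated molecules; the free energies are for 298.15 K, each molecule taken as an ideal gas at 1 atm; the free energy, unlike the electronic energy, counts that two separate molecules give up free motion to reach one saddle point.

In electronic energy the calculation gives 18.4 kcal/mol for the difluoromethyl member and 29.6 kcal/mol for the cyclopropyl member: the difluoromethyl member has the lower barrier, by 11.2 kcal/mol.

In free energy the barrier is 29.4 kcal/mol for the difluoromethyl member and 40.9 kcal/mol for the cyclopropyl member: the difluoromethyl member has the lower barrier, by 11.5 kcal/mol.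

Between electronic energy and free energy the two barriers move by +11.0 kcal/mol (the difluoromethyl member) and +11.3 kcal/mol (the cyclopropyl member); taken as the cyclopropyl member's barrier less the difluoromethyl member's, the gap is +11.2 kcal/mol in electronic energy and +11.5 kcal/mol in free energy, a move of 0.3 kcal/mol.

With 37 pairs of 43 reactions of this class counted, a single barrier moves by a median of 12.0 kcal/mol, the gap of a pair by a median of 0.6 kcal/mol, signs left aside; eight of ten gaps stay within 1.3 kcal/mol; where the gap is called in electronic energy, in 30 pairs, the order holds in free energy in 30, turns in none and is too close to call in none; this pair is one of those counted.

If a further pair of this class is in question, take the gap in electronic energy as the estimate of the gap in free energy, usually to within 1.3 kcal/mol; the barriers themselves move at least twice as far: 12.0 kcal/mol in the median against 0.6 kcal/mol; how true the harmonic treatment is lies outside these numbers.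

For this pair the gap's move is 0.3 kcal/mol: within the 1.3 kcal/mol that covers eight cases of ten; the difluoromethyl member has the lower barrier in electronic energy and in free energy alike: the order holds.

How often such an estimate holds was counted on some computed cases of the class; for further cases it may hold less often.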